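I start at the reactant end, where every bond still stands as drawn. The step in front of me is `COC(=O)C1CC[C:8](=[O+:6][O-:7])[CH2:3]C1>>COC(=O)[C@H]1CC[C:8]([O:6][OH:7])=[CH:3]C1`.

The step drawn here, read from left to right, is a 1,4-shift of a hydrogen from the syn alkyl group of a carbonyl oxide to its end oxygen.

I read the left side atom by atom. A six-membered carbon ring carries an ester group on one carbon. C8 lies across the ring from that carbon. C8 is double-bonded to O6, and O6 is singly bonded to O7. O6 carries a formal positive charge and O7 a formal negative charge. C3 is a ring carbon next to C8. It holds two hydrogens, and one of them is H3. The other stays on C3 on both sides of the arrow.

Now the right side. The former H3 sits on O7. O6 and O7 carry no formal charge. C8 is joined to C3 by a double bond and to O6 by a single bond. Nothing leaves the molecule, and the two sides are isomers.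

I commit to the bond list. H3-O7 forms. H3-C3 breaks. C3-C8 rises to a double bond. C8-O6 drops to a single bond. The atoms C3, C8, O6 and O7 make a chain, and H3 goes from one end of that chain to the other.

The drawing leaves two things open: the height of the barrier and the place of the transition state. Two conventions come next.

Unless something else is named, an energy here is an electronic energy at B3LYP-D3(BJ)/def2-SVP in the gas phase and a barrier is counted from the minimum at the reactant end of the path. By bond order is meant the Wiberg bond order in the IAO basis.

I go to H3 and look at its distance to O7 and to C3. The point at 6% of the stretch of the path in which the bonds change has an electronic energy at B3LYP-D3(BJ)/def2-SVP in the gas phase of 5.1 kcal/mol above the minimum at the reactant end of the path, with 1.98 Å for H3-O7 (bond order 0.06), 1.11 Å for H3-C3 (0.85).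

The top of the path is my next stop. How high is the barrier? The calculation gives a barrier of 14.9 kcal/mol at B3LYP-D3(BJ)/def2-SVP in the gas phase, in electronic energy, above the minimum at the reactant end of the path, and beside it stands a barrier of 14.5 kcal/mol at ωB97M-V/def2-TZVP//B3LYP-D3(BJ)/def2-SVP in the gas phase, in electronic energy, above the minimum at the reactant end of the path.

Where does the transition state lie? 41% of the stretch of the path in which the bonds change lies before the transition state. And by the bond orders, is it early, central or late? Early or late is judged here by the bond orders: on average the two forming and breaking bonds have come 42% of their way at the transition state (early under 40%, late over 60%), which makes it central; the place on the way, in per cent of the stretch, is a second measure. The path has a single stage.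

Then I return to H3, with O7 and C3 as its two neighbours. The point at 96% of the stretch of the path in which the bonds change has an electronic energy at B3LYP-D3(BJ)/def2-SVP in the gas phase of 11.1 kcal/mol below the minimum at the reactant end of the path, with 0.98 Å for H3-O7 (bond order 0.80), 2.01 Å for H3-C3 (0.05).

At 96% of that stretch the path is not yet at its end: the energy there lies 7.7 kcal/mol above the minimum at the product end of the path. The step comes with a -18.8 kcal/mol reaction energy at B3LYP-D3(BJ)/def2-SVP in the gas phase, in electronic energy, between the minima at the two ends of the path.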